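Which bonds have to be made and broken, and between which atoms, in `COC(=O)[C:2](C(C)=O)=[N+:9]=[N-:8].C[C:1]#[C:6]Br>>COC(=O)[C@@:2]1(C(C)=O)[N:9]=[N:8][C:6](Br)=[C:1]1C`?

As drawn, from left to right, this step is a 1,3-dipolar cycloaddition of a diazo compound to an alkyne.

The bonds to make are C2-C1 and N8-C6. Nothing breaks outright as drawn; instead, C2-N9 drops to a single bond and C1-C6 drops to a double bond. On the left of the arrow stands the diazo compound `COC(=O)[C:2](=[N+:9]=[N-:8])C(C)=O`. Its C2 carries a methyl ester group and an acetyl group and is double-bonded to N9, which bears the formal positive charge, while the terminal N8 bears the formal negative charge. Its partner is the alkyne `C[C:1]#[C:6]Br`, with a methyl group on C1 and a bromine atom on C6. On the right of the arrow stands a single molecule, `COC(=O)[C@@:2]1(C(C)=O)[N:9]=[N:8][C:6](Br)=[C:1]1C`, built on a five-membered ring that runs C2, N9, N8, C6, C1. N9 and N8 carry no formal charge on this side. C2 now has four different neighbours, namely the ester carbon, the acetyl carbon, N9 and C1, and the product is drawn with one defined handedness at that centre.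

The comparison is of electronic energies in the gas phase; one set of geometries, optimised at B3LYP-D3(BJ)/def2-SVP, serves both levels; each reaction energy is taken between the separate, relaxed molecules of the two sides. This step's reaction energy is -43.3 kcal/mol at B3LYP-D3(BJ)/def2-SVP and -37.0 kcal/mol at B3LYP-D3(BJ)/def2-TZVP, a shift of +6.3 kcal/mol. For this class (479 counted steps), the median shift is +5.4 kcal/mol and eight of ten fall between +4.5 kcal/mol and +7.5 kcal/mol; this step is among those counted and lies inside that span. As to a further step of the class, add 5.4 kcal/mol to its reaction energy at B3LYP-D3(BJ)/def2-SVP to estimate the one at B3LYP-D3(BJ)/def2-TZVP, give or take 2.1 kcal/mol, that span's farthest reach from its median; it is the shift's spread that the margin measures: how near either level comes to the true value is another matter. Applied to this step, the rule turns -43.3 kcal/mol into -37.9 kcal/mol (plus 5.4 kcal/mol), against -37.0 kcal/mol at B3LYP-D3(BJ)/def2-TZVP, 0.9 kcal/mol away, inside the margin.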